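We begin with the ring of reacting atoms at the saddle point of this step, `CC/[CH:1]=[S+:3]/[O-:6].COC(=O)[C:9]#[C:4]C(F)(F)F>>CC[C@H:1]1[S:3][O:6][C:9](C(=O)OC)=[C:4]1C(F)(F)F`: five atoms, and going round them we meet C1, S3, O6, C9 and C4. On the left of the arrow, C1 carries the ethyl group and is double-bonded to S3, and S3 carries O6, with a formal positive charge on sulfur and a formal negative charge on oxygen. In the other molecule, C9 bears the ester group, C4 bears the trifluoromethyl group, and a triple bond joins the two.

Reading across the arrow, two bonds form, C1-C4 and O6-C9. C1-S3 drops to a single bond, and C4-C9 drops to a double bond. The step drawn here, read from left to right, is a 1,3-dipolar cycloaddition of a sulfine (a thiocarbonyl oxide) to an alkyne.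

The saddle point and the minima on both sides are optimised at B3LYP-D3(BJ)/def2-SVP, and every other level here is a single point on those geometries. How high does the saddle point stand above the separated molecules, and how far does that number differ from one level to another?

To keep our count straight, unless something else is named, an energy here is an electronic energy at B3LYP-D3(BJ)/def2-SVP in the gas phase, and a barrier is counted from the separated molecules. On the geometry's own level, the calculation has a 2.8 kcal/mol barrier in electronic energy above the separated molecules at B3LYP-D3(BJ)/def2-SVP in the gas phase. Strip the dispersion term from that level and we read a 12.1 kcal/mol barrier in electronic energy above the separated molecules at B3LYP/def2-SVP//B3LYP-D3(BJ)/def2-SVP in the gas phase. The next level on our list carries a new name and a new basis set, and it yields a 14.7 kcal/mol barrier in electronic energy above the separated molecules at M06-2X/def2-TZVP//B3LYP-D3(BJ)/def2-SVP in the gas phase. The last level shares that basis set, and there we find a 17.8 kcal/mol barrier in electronic energy above the separated molecules at ωB97X-D/def2-TZVP//B3LYP-D3(BJ)/def2-SVP in the gas phase.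

Now the product side of the board. How far does the reaction energy differ across the same levels? We begin with a reaction energy in electronic energy between the separate, relaxed molecules of the two sides at B3LYP-D3(BJ)/def2-SVP in the gas phase that comes to -72.2 kcal/mol. Next comes a reaction energy in electronic energy between the separate, relaxed molecules of the two sides at B3LYP/def2-SVP//B3LYP-D3(BJ)/def2-SVP in the gas phase that comes to -62.3 kcal/mol. Then we write down a reaction energy in electronic energy between the separate, relaxed molecules of the two sides at M06-2X/def2-TZVP//B3LYP-D3(BJ)/def2-SVP in the gas phase that comes to -59.1 kcal/mol. Our list closes with a reaction energy in electronic energy between the separate, relaxed molecules of the two sides at ωB97X-D/def2-TZVP//B3LYP-D3(BJ)/def2-SVP in the gas phase that comes to -55.3 kcal/mol.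

Back to the barrier, and to the differences, taken in the same order. For the dispersion term on its own, at B3LYP-D3(BJ)/def2-SVP, in electronic energy, the D3(BJ) dispersion term lowers the barrier, counted from the separated molecules, by 9.3 kcal/mol. Against the geometry's own level, going from B3LYP-D3(BJ)/def2-SVP to M06-2X/def2-TZVP//B3LYP-D3(BJ)/def2-SVP, in electronic energy in the gas phase, raises the barrier, counted from the separated molecules, by 11.9 kcal/mol. For the last level on our list, going from B3LYP-D3(BJ)/def2-SVP to ωB97X-D/def2-TZVP//B3LYP-D3(BJ)/def2-SVP, in electronic energy in the gas phase, raises the barrier, counted from the separated molecules, by 15.0 kcal/mol.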